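`CCOC(=O)[C:2]1=[C:3](C)[CH2:4][N:9]=[N:8][CH2:6]1>>CCOC(=O)[C:2]([C:3](C)=[CH2:4])=[CH2:6].[N:9]#[N:8]`

`CC(=O)O[C:2]1=[C:3](C)[CH2:4][N:9]=[N:8][CH2:6]1>>CC(=O)O[C:2]([C:3](C)=[CH2:4])=[CH2:6].[N:9]#[N:8]`

Read from left to right, both reactions drawn here are of one class: each is a retro-Diels-Alder loss of dinitrogen from a 3,6-dihydropyridazine to a diene.

One swap separates the two drawings: the group on C2 is ethoxycarbonyl in the ethoxycarbonyl member and acetoxy in the acetoxy member. Note the attachment: in the ethoxycarbonyl member C2 is tied to the carbonyl carbon of the group, in the acetoxy member to the single-bonded oxygen of the group. Everything else is shared. Each reactant is a six-membered ring holding two adjacent nitrogens joined by a double bond, a carbon-carbon double bond, and two methylene carbons linking these two units. Going round the ring in both members: C2, C3, C4, N9, N8, C6, with a methyl group on C3. Two bonds break: C4-N9 and C6-N8. No new bond joins atoms that were apart; the rest is reorganisation within the ring. C3-C2 drops to a single bond, C4-C3 rises to a double bond, C2-C6 rises to a double bond, and N8-N9 rises to a triple bond. The swapped group sits on C2, which keeps all its neighbours and is bonded directly to C6, an atom of a breaking bond. Products: dinitrogen and an open-chain diene running C6, C2, C3, C4, with methylene ends at C6 and C4, the swapped group still on C2 and the methyl group still on C3.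

The numbers compared are electronic energies in the gas phase; two barriers that lie 1.0 kcal/mol or less apart count as too close to call; the two barriers have the same kind of zero: the reactant at its lowest located minimum; both levels use one set of geometries, optimised at B3LYP-D3(BJ)/def2-SVP.

At M06-2X/def2-TZVP, the ethoxycarbonyl member has a barrier of 12.7 kcal/mol and the acetoxy member one of 13.9 kcal/mol: the ethoxycarbonyl member has the lower barrier, by 1.2 kcal/mol.

For the ethoxycarbonyl member the barrier at ωB97M-V/def2-TZVP is 14.2 kcal/mol, for the acetoxy member it is 14.8 kcal/mol: 0.6 kcal/mol apart, and so too close to call.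

The ethoxycarbonyl member's barrier moves by +1.5 kcal/mol from M06-2X/def2-TZVP to ωB97M-V/def2-TZVP, the acetoxy member's by +0.9 kcal/mol; with its sign, as the acetoxy member's barrier less the ethoxycarbonyl member's, the gap reads +1.2 kcal/mol and then +0.6 kcal/mol: a move of 0.6 kcal/mol.

With 315 pairs of 253 reactions of this class counted, a gap moves by 0.2 kcal/mol in the median where a barrier moves by 1.1 kcal/mol (sizes alone), and by 0.3 kcal/mol or less in eight pairs of ten; counted over the 146 pairs whose gap is called at M06-2X/def2-TZVP: the same order at ωB97M-V/def2-TZVP in 133, the other order in none, too close to call in 13; the count takes in this pair too.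

Where a further pair of the class comes in, carry the gap over from M06-2X/def2-TZVP to ωB97M-V/def2-TZVP unchanged and allow 0.3 kcal/mol, which covers eight cases of ten; the barriers themselves move at least twice as far: 1.1 kcal/mol in the median against 0.2 kcal/mol; what is counted is what the change of level does to a pair's gap, not the error of either level.

Here the gap moves by 0.6 kcal/mol, which is beyond the allowance of 0.3 kcal/mol; the ethoxycarbonyl member has the lower barrier at M06-2X/def2-TZVP; at ωB97M-V/def2-TZVP the two are too close to call.

How often such an estimate holds was counted on some computed cases of the class; for further cases it may hold less often.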